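Exam question: what happens to the bonds in the step `CC1(C=O)CC[C:4](=[O+:1][O-:3])CC1>>CC1(C=O)CC[C:4]2(CC1)[O:1][O:3]2`, and what does it cost in energy?

C4-O3 has to form, and this new bond closes a ring of C4, O1 and O3. No bond is drawn as breaking; C4-O1 drops to a single bond. As drawn, from left to right, this step is a closure of a carbonyl oxide to a dioxirane. In the reactant, O1 bears the formal positive charge and O3 the formal negative charge, and in the product both atoms are formally uncharged. The remaining skeleton is a six-membered carbon ring. The ring carbon opposite C4 bears a methyl group and an aldehyde group, and both neighbours of C4 are methylene groups, so neither of the two groups stands on a reacting atom.

How far has the ring closure come at the transition state? The optimised structure there has a C4-O3 distance of 1.99 Å at the transition state, set against a C4-O3 distance of 1.39 Å at the product end of the path. By bond order is meant the Wiberg bond order in the IAO basis, by charge the IAO charge, at B3LYP-D3(BJ)/def2-SVP. In these terms the saddle point has a C4-O3 bond order of 0.38 at the transition state and a C4-O1 bond order of 1.33. C4-O3 has covered 12% of the way to its product bond order.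

What happens to the charges on the two atoms being joined? On the carbon, the path has 0.30 e on C4 at the reactant end of the path and then 0.43 e on C4 at the transition state. On the oxygen, the same two points carry -0.46 e on O3 at the reactant end of the path and then -0.43 e on O3 at the transition state.

Where does this saddle point lie between reactant and product? The transition state is early, and along the path the bonds change in one stage.

How high is the climb, and where does the step end? For the energies, unless something else is named, barriers are counted from the reactant at its lowest located minimum and given in electronic energy, in the gas phase, at ωB97M-V/def2-TZVP//B3LYP-D3(BJ)/def2-SVP. The calculation gives a barrier of 19.1 kcal/mol above the reactant at its lowest located minimum, in electronic energy at ωB97M-V/def2-TZVP//B3LYP-D3(BJ)/def2-SVP in the gas phase. The step ends with a reaction energy of -25.8 kcal/mol between the reactant and the product, each at its lowest located minimum, in electronic energy at ωB97M-V/def2-TZVP//B3LYP-D3(BJ)/def2-SVP in the gas phase.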